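What has to happen to the bonds? In `C[CH:9](N)[NH:8][CH:1](C)[NH2:2]` the C1-N2 bond breaks and the C9-H9 bond breaks, and the N2-H9 bond forms. The amino group on C1 leaves with a hydrogen taken from C9, and ammonia, `N`, is set free. What stays is `C/[C:9](N)=[NH+:8]\[CH-:1]C`, drawn with a negative formal charge on C1 and a positive one on N8. In the drawing, the C9-N8 bond rises to a double bond.

How do the reacting atoms meet? N2 sits on C1, C1 on N8, N8 on C9, and C9 carries H9. At the saddle point the reacting atoms form a ring of five atoms.

How high is the saddle point, and how much does the answer move with the level that is asked? A convention must be fixed at this point: energies are given in electronic energy at B3LYP-D3(BJ)/def2-SVP in the gas phase, unless something else is named, and a barrier is counted from the minimum at the reactant end of the path. The saddle point and the minima on both sides were optimised at B3LYP-D3(BJ)/def2-SVP, and every other level is a single point on those geometries. The geometry's own level comes to a barrier of 66.0 kcal/mol in electronic energy above the minimum at the reactant end of the path at B3LYP-D3(BJ)/def2-SVP in the gas phase. What does the product side cost there? The calculation gives a 38.5 kcal/mol reaction energy in electronic energy between the minima at the two ends of the path at B3LYP-D3(BJ)/def2-SVP in the gas phase.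

Now the next level by name. What does it make of the same climb? The calculation gives a barrier of 72.5 kcal/mol in electronic energy above the minimum at the reactant end of the path at M06-2X/def2-TZVP//B3LYP-D3(BJ)/def2-SVP in the gas phase. As for the shift, going from B3LYP-D3(BJ)/def2-SVP to M06-2X/def2-TZVP//B3LYP-D3(BJ)/def2-SVP, in electronic energy in the gas phase, raises the barrier, counted from the minimum at the reactant end of the path, by 6.5 kcal/mol. For the two ends of the path the calculation gives a 43.9 kcal/mol reaction energy in electronic energy between the minima at the two ends of the path at M06-2X/def2-TZVP//B3LYP-D3(BJ)/def2-SVP in the gas phase.

One level is still to be asked. For the climb the calculation gives a barrier of 72.3 kcal/mol in electronic energy above the minimum at the reactant end of the path at ωB97M-V/def2-TZVP//B3LYP-D3(BJ)/def2-SVP in the gas phase. Between the ends of the path it gives a 45.7 kcal/mol reaction energy in electronic energy between the minima at the two ends of the path at ωB97M-V/def2-TZVP//B3LYP-D3(BJ)/def2-SVP in the gas phase. Against the geometry's own level, going from B3LYP-D3(BJ)/def2-SVP to ωB97M-V/def2-TZVP//B3LYP-D3(BJ)/def2-SVP, in electronic energy in the gas phase, raises the barrier, counted from the minimum at the reactant end of the path, by 6.3 kcal/mol.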